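Two groups stand out in `C[Si:8](C)(C)[O:2]/[CH:1]=[CH:9]\[C:7](C1OCCO1)=[O:6]>>C[Si:8](C)(C)[O:6]/[C:7](C1OCCO1)=[CH:9]\[CH:1]=[O:2]`: a trimethylsilyl group on O2 and a dioxolane ring on C7. That ring has five atoms: two oxygens, two methylene carbons and the acetal carbon that joins it to the chain. The step drawn here, read from left to right, is a 1,5-shift of a silyl group between the two oxygens of a silyl enol ether of a 1,3-dicarbonyl compound.

On the left, Si8 carries three methyl groups and O2. O2 sits on C1, a vinyl carbon with one hydrogen, and C1 is double-bonded to C9, which also has one hydrogen. As drawn, O2 and C7 lie on the same side of that double bond. C7 is a ketone carbon: it has its double bond to O6, a single bond to C9 and a single bond to the acetal carbon of the ring. The chain O2, C1, C9, C7, O6 links the two oxygens through three carbons, and the silicon stands at one end of it.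

Six bonds change in this step. The O6-Si8 bond forms and the O2-Si8 bond breaks. The chain carries four changes of order: C7-C9 rises to a double bond, C1-O2 rises to a double bond, O6-C7 drops to a single bond and C9-C1 drops to a single bond. New in the product are an aldehyde at C1, with its one hydrogen, and a silyloxy group on C7, which keeps the acetal ring. The new double bond has O6 and C1 on the same side as drawn. The three methyl groups stay on Si8.

Gas phase, electronic energies, barriers from the reactant at its lowest located minimum; the geometries come from B3LYP-D3(BJ)/def2-SVP. This step's barrier reads 11.9 kcal/mol at B3LYP-D3(BJ)/def2-SVP and 12.6 kcal/mol at ωB97M-V/def2-TZVP, a move by +0.7 kcal/mol. Eight of ten of the 49 steps of its class computed alike show a move between -0.5 kcal/mol and +0.5 kcal/mol, with a median of +0.1 kcal/mol: this step lies over the upper end of that span. The class's median move, +0.1 kcal/mol, is small: what counts on a next step of this class computed alike is the allowance: the barrier at B3LYP-D3(BJ)/def2-SVP with the median added came within 0.6 kcal/mol of the barrier at ωB97M-V/def2-TZVP in eight of ten or more of these steps. For this step the sum is 12.0 kcal/mol and the barrier at ωB97M-V/def2-TZVP 12.6 kcal/mol: 0.6 kcal/mol apart, within the allowance.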